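Look at what sits on the reacting atoms in `Fc1ccc([C:6]#[N+:8][CH2-:3])cc1.COC(=O)OC[C:9]#[CH:7]>>COC(=O)OC[C:9]1=[CH:7][CH2:3][N:8]=[C:6]1c1ccc(F)cc1`. The ylide carbon C6 carries a para-fluorophenyl ring and is tied to N8, and N8 is tied to the bare methylene end C3. On the alkyne, C7 carries only a hydrogen, and C9 carries a methylene group. C6-C9 forms and C3-C7 forms, and C9-C7 and C6-N8, triple bonds as drawn, stand as double bonds in the product. The new ring has five members, one of them nitrogen.

That methylene next to C9 is the one place where the two members part. In the methoxycarbonyloxy member, `[CH:7]#[C:9]COC(=O)OC`, it bears the carbonate oxygen; in the 3-furyl member, `[CH:7]#[C:9]Cc1ccoc1`, it bears a furan ring. The changed group sits one atom off C9, on the methylene, and neither group stands on a reacting atom.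

The forecaster pictured the ylide as an electron-rich partner that gives charge to the triple bond. It reasoned that anything pulling charge out of the triple bond should ease the step. The carbonate oxygen was expected to pull through the one saturated carbon, and the furyl ring was expected to stay about neutral at that distance. The forecaster concluded that the methoxycarbonyloxy member would have the lower barrier, and it judged the size of the gap as well.

Unless something else is named, an energy here is an electronic energy at ωB97M-V/def2-TZVP on geometries from B3LYP-D3(BJ)/def2-SVP in the gas phase, and a barrier is counted from the separated molecules. The blind forecast that the methoxycarbonyloxy member would have the lower barrier holds: the barrier in electronic energy above the separated molecules at ωB97M-V/def2-TZVP//B3LYP-D3(BJ)/def2-SVP in the gas phase for the 3-furyl member, 7.2 kcal/mol, is higher than that for the methoxycarbonyloxy member, 5.4 kcal/mol. On the size of the difference, the blind forecast of 1.5 kcal/mol for the gap by which the methoxycarbonyloxy member would lie below the other, both barriers taken in electronic energy above the separated molecules at ωB97M-V/def2-TZVP//B3LYP-D3(BJ)/def2-SVP in the gas phase, came out 0.3 kcal/mol too small, which counts as a hit. In the calculation, the barrier in electronic energy above the separated molecules at ωB97M-V/def2-TZVP//B3LYP-D3(BJ)/def2-SVP in the gas phase of the 3-furyl member lies 1.8 kcal/mol above that of the methoxycarbonyloxy member.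

Now the two transition states, one bond at a time. Bond orders are Wiberg bond orders in the IAO basis and charges are IAO charges, at B3LYP-D3(BJ)/def2-SVP. The transition state is early in both members. The group hangs off C9. The bonds to ask about are C6-C9, then C3-C7. The two members are about the same in the share of its change in bond order that C6-C9 has made, the share of its change in bond order that C3-C7 has made and the charge on C9, all at the transition state. At the transition state of the 3-furyl member, C3-C7 and C6-C9 are about equally far along.

Next come the charges on the other reacting carbons. On the methylene end of the ylide, the charge on C3 at the transition state of the methoxycarbonyloxy member, -0.22 e, is more positive than that at the transition state of the 3-furyl member, -0.25 e. At the terminal alkyne carbon, the charge on C7 at the transition state of the methoxycarbonyloxy member, -0.24 e, is more positive than that at the transition state of the 3-furyl member, -0.27 e.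

At the product end, the reaction energy in electronic energy between the separate, relaxed molecules of the two sides at ωB97M-V/def2-TZVP//B3LYP-D3(BJ)/def2-SVP in the gas phase for the methoxycarbonyloxy member, -97.9 kcal/mol, is lower than that for the 3-furyl member, -94.8 kcal/mol. For comparison, the barrier in electronic energy above the separated molecules at B3LYP-D3(BJ)/def2-SVP in the gas phase for the methoxycarbonyloxy member, 2.5 kcal/mol, is lower than that for the 3-furyl member, 3.7 kcal/mol.

That leaves the ylide carbon that carries the aryl ring: the charge on C6 at the transition state of the methoxycarbonyloxy member, 0.00 e, is more negative than that at the transition state of the 3-furyl member, 0.05 e. Does the charge on C6 go along with the barrier here?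

In this pair the lower barrier in electronic energy above the separated molecules at ωB97M-V/def2-TZVP//B3LYP-D3(BJ)/def2-SVP in the gas phase goes with the more negative charge on C6 at the transition state.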